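`CC(C)[C:7]([C:5]1=[C:9]([CH3:3])CCC1)=[O:8]>>CC(C)/[C:7](=[C:5]1\CCC[C:9]1=[CH2:3])[OH:8]`

`c1ccc([C:7]([C:5]2=[C:9]([CH3:3])CCC2)=[O:8])cc1>>c1ccc(/[C:7](=[C:5]2\CCC[C:9]2=[CH2:3])[OH:8])cc1`

One class holds both reactions shown: taken from left to right as drawn, either one is a [1,5] sigmatropic shift of hydrogen from a methyl group, cis to the carbonyl group, to the oxygen of an enone or enal, giving a dienol.

The isopropyl member and the phenyl member share one set of named atoms and one set of bond changes. The left-hand side of each is an enone built on a five-membered carbocycle. There, a double bond joins ring atoms C5 and C9; C9 carries the methyl carbon C3, which holds H3, and C5 carries the carbonyl carbon C7, double-bonded to O8. The right-hand side of each is a dienol with a hydroxyl group on C7 and a methylene end, C3, on C9. The right-hand side has a new bond, H3-O8, and has lost H3-C3. C3-C9 rises to a double bond, and C5-C7 rises to a double bond. C9-C5 drops to a single bond, and C7-O8 drops to a single bond. One group is changed from member to member: the isopropyl group of the isopropyl member stands where the phenyl group of the phenyl member stands. On each side that group sits directly on C7, an atom whose bonds change: on the carbonyl carbon at the left, on the hydroxyl-bearing carbon at the right. C5 and O8 are next to C7, and C9, C3 and H3 lie further off.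

A difference of 1.0 kcal/mol or less is too close to call; above that, the lower reaction energy is the more negative or less positive one; one definition serves both members: right-hand side less left-hand side, taken between the reactant and the product, each at its lowest located minimum; the reaction energies compared are electronic ones, for the gas phase; structures are not part of the comparison: reactants and products are those optimised at B3LYP-D3(BJ)/def2-SVP for both levels.

For the reaction energy at B3LYP/def2-SVP the calculation returns 13.6 kcal/mol for the isopropyl member and 12.4 kcal/mol for the phenyl member: a difference of 1.2 kcal/mol, and the phenyl member lies lower.

Taken at B3LYP-D3(BJ)/def2-SVP, the reaction energy is 13.4 kcal/mol in the isopropyl member's case and 12.4 kcal/mol in the phenyl member's: too close to call, the difference being 1.0 kcal/mol.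

On paper, the phenyl member's reaction forwards and the isopropyl member's backwards add up to an exchange, whose energy is the phenyl member's reaction energy less the isopropyl member's.

The step from B3LYP/def2-SVP to B3LYP-D3(BJ)/def2-SVP changes the reaction energy of the isopropyl member by -0.2 kcal/mol and that of the phenyl member by 0.0 kcal/mol; that takes the difference from -1.2 kcal/mol to -1.0 kcal/mol: a change of 0.2 kcal/mol.

Within the class (148 counted pairs from 120 reactions), the median sizes are 0.3 kcal/mol for the shift of a reaction energy and 0.3 kcal/mol for the change of a difference; in eight pairs out of ten the change stays at 0.9 kcal/mol or less; of 95 pairs with a lower member at B3LYP/def2-SVP, that member is still the lower at B3LYP-D3(BJ)/def2-SVP in 77, the other one in none, and the call is too close in 18; this pair was itself counted for the class.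

Given a further pair from this class, the difference at B3LYP/def2-SVP serves as the estimate at B3LYP-D3(BJ)/def2-SVP, to within 0.9 kcal/mol eight times out of ten; the lower member stays the lower in 77 of 95 pairs that can be ranked; in this class one reaction energy alone shifts no more than a difference changes: 0.3 kcal/mol against 0.3 kcal/mol in the median; agreement between the two settings is counted; the accuracy of either level is a separate matter.

For this pair the rule is off by 0.2 kcal/mol, a miss within the 0.9 kcal/mol that covers eight pairs in ten; the ranking that can be given at B3LYP/def2-SVP, with the phenyl member lower, is too close to call at B3LYP-D3(BJ)/def2-SVP.

How often such an estimate holds was counted on some computed cases of the class; for further cases it may hold less often.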